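On seeing `C=[N:6][CH:4](O)[O:3][C:2](C)(C)C>>C=[N:6][C:2](C)(C)C.O[CH:4]=[O:3]`, the forecaster pictured the tert-butyl carbon C2 shifting from oxygen to nitrogen as formic acid left. C4 carries a hydrogen, a hydroxyl group, O3 and N6. O3 links C4 to the tertiary carbon C2, which bears three methyl groups, and N6 is doubly bonded to a methylene end. The drawn structures show that C2-N6 forms, C2-O3 breaks and C4-N6 breaks; C4-O3 rises to a double bond. The products are the imine `C=[N:6][C:2](C)(C)C`, in which N6 now holds C2, and formic acid `O=CO`.

The forecaster reasoned that C2 would take on carbocation character as its bond to O3 stretched. N6 was expected to capture that cation with its lone pair. The oxygen O3 on C4 should push out N6 as the carbonyl formed. The forecaster argued that a four-centre geometry through C2, O3, C4 and N6 would give poor orbital overlap. It reasoned that C2 would have to be partly bonded to two heteroatoms from the same side. It judged that a strong carbon-oxygen bond would be sacrificed as well. The forecaster concluded that these costs would weigh heavily on the barrier despite a stabilised cation. It guessed a definite figure for that barrier. The forecaster expected C2 to sit away from both heteroatoms in an ion-pair-like arrangement. C2-N6 was expected to be still long at the transition state. C4-N6 was expected to be stretched but still present, since the carbonyl should form only as nitrogen departed. The forecaster concluded that the transition state would be central, with the leaving bond partly broken and the new bond partly formed.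

The calculation now takes over. The level is ωB97M-V/def2-TZVP//B3LYP-D3(BJ)/def2-SVP in the gas phase and the energies are given in electronic energy, unless something else is named; a barrier is counted from the minimum at the reactant end of the path. The path has a single stage, with a single imaginary frequency of 326i cm-1. On the geometries optimised at B3LYP-D3(BJ)/def2-SVP, the saddle point's and those of the minima on both sides, the barrier in electronic energy above the minimum at the reactant end of the path in the gas phase comes to 62.4 kcal/mol at B3LYP-D3(BJ)/def2-SVP, 70.4 kcal/mol at M06-2X/def2-TZVP and 66.8 kcal/mol at ωB97M-V/def2-TZVP. The blind forecast of 42.0 kcal/mol for the barrier in electronic energy above the minimum at the reactant end of the path at ωB97M-V/def2-TZVP//B3LYP-D3(BJ)/def2-SVP in the gas phase lies 24.8 kcal/mol under the calculated value. The overall change comes to a reaction energy of -8.5 kcal/mol in electronic energy between the minima at the two ends of the path at ωB97M-V/def2-TZVP//B3LYP-D3(BJ)/def2-SVP in the gas phase.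

The geometry comes next. The path opens with C2-O3 measuring 1.45 Å at the reactant end of the path and C4-N6 measuring 1.46 Å. The departing oxygen stands at C2-O3 measuring 2.35 Å at the transition state. The incoming nitrogen lies at C2-N6 measuring 2.33 Å. The forecast of 2.30 Å for C2-N6 is 0.03 Å shorter than the calculated value and counts as a hit. The bond between the migrating carbon and nitrogen finishes as C2-N6 measuring 1.47 Å at the product end of the path. The other bond to nitrogen appears as C4-N6 measuring 1.52 Å at the transition state. The forecast of 1.75 Å for C4-N6 is 0.23 Å longer than the calculated value.

For the progress of the bonds, the charges are IAO charges and the bond orders are of Wiberg's kind, in the IAO basis, at B3LYP-D3(BJ)/def2-SVP. The saddle point carries C2-O3 with a bond order of 0.27 at the transition state, C2-N6 with a bond order of 0.28 and C4-N6 with a bond order of 0.84. The carbon-oxygen bond of the emerging carbonyl has C4-O3 with a bond order of 1.19. The oxygen atom pairs O3 with a charge of -0.42 e at the reactant end of the path with O3 with a charge of -0.64 e at the transition state. C2-O3 stands at 70% of its change in bond order, and C2-N6 stands at 28% of its change in bond order. C4-N6 stands at 13% of its change in bond order. As for the motion across the saddle point, C2-N6 makes up 54% of the stretching of the three forming and breaking bonds in the imaginary mode, C2-O3 makes up 42% of the stretching of the three forming and breaking bonds in the imaginary mode and C4-N6 makes up 4% of the stretching of the three forming and breaking bonds in the imaginary mode. As for the sequence, along the path C2-N6 lags behind C2-O3, and along the path C2-O3 changes before C4-N6. On average the three forming and breaking bonds stand at 37% of their change in bond order at the transition state. The blind forecast that the transition state would be central does not hold: the transition state is early.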